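In `O=[C:7]1[C@@H]2C[C@@H]2[O:2][CH2:4]1>>O=[CH:7][C@@H]1C[C@@H]1[O+:2]=[CH-:4]`, C7-H4 forms, C4-H4 breaks and C7-C4 breaks. What changes in this step is this: a carbon-hydrogen bond forms, a carbon-carbon bond breaks, a carbon-hydrogen bond breaks and a carbon-oxygen single bond becomes a double bond; the class of this step holds steps that start from one molecule, taken from two public data sets and computed anew, that share one pattern of such changes with it. The class takes in which changing bonds share an atom and leaves out all else in a structure; in size the members go up to 10 non-hydrogen atoms. The reactant, `O=[C:7]1[CH2:4][O:2][C@H]2C[C@@H]12`, is a neutral bicyclic ketone: a five-membered ring of C7, C4, O2 and two methine carbons, fused to a cyclopropane along the bond between those two methine carbons. C7 is the carbonyl carbon, and besides its oxygen it is bonded to C4 and to one of the two ring-fusion carbons. C4 is a methylene carbon that bears H4 and a second hydrogen and is bonded to both C7 and O2. O2 is the ring ether oxygen, and its other bond runs to the second ring-fusion carbon. C7-C4 breaks, which opens the five-membered ring, and C4-O2 rises to a double bond. In the product, `[CH-:4]=[O+:2][C@H]1C[C@H]1[CH:7]=O`, C7 is an aldehyde carbon bearing the former H4, O2 carries a formal positive charge, and C4, now bearing one hydrogen, carries a formal negative charge. At the saddle point, three of the four named atoms form a ring, and the fourth lies outside it. One level throughout, B3LYP-D3(BJ)/def2-SVP, geometries and harmonic frequencies included; 298.15 K, an ideal gas at 1 atm; in this class one molecule passes through the saddle point; each barrier is taken from the minimum at the reactant end of the path. From electronic to Gibbs free energy a barrier adds three changes: zero-point energy, thermal enthalpy, and entropy times minus the temperature. The electronic barrier of this step, 76.0 kcal/mol, becomes 73.1 kcal/mol in free energy: the correction amounts to -2.9 kcal/mol. -4.2 kcal/mol is the median correction over 199 of the class's steps, and -6.1 kcal/mol to -3.2 kcal/mol holds four in five of them; the step told here lies over that range. With only the electronic barrier of a further step in hand: take off 4.2 kcal/mol, keep 1.9 kcal/mol as margin; at least four of five counted steps lay inside. 76.0 kcal/mol less 4.2 kcal/mol leaves 71.8 kcal/mol; computed: 73.1 kcal/mol; the gap, 1.3 kcal/mol, lies inside the margin; the margin is the longer of that range's two sides from the median, so a step beyond the end nearer the median can still lie inside it.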